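How high is the barrier to swinging the aryl ring of this fused heterocycle through the plane of its core? That was my question to the calculation, and the answer starts with the drawing. Here is the molecule: `Cn1ncnc1COc1c(-c2ccccc2F)c2cn[n:1][c:6](-[c:7]3[c:4]([Cl:3])ccc[cH:8]3)[n:5]2[n:2]1`. OrbMol v2 (a neural network potential) supplied the energies and coordinates. The core joins a pyrazole and a triazine, which share N5 and one unlabelled carbon. The pyrazole carries a fluorophenyl group and an ether arm that ends in a methyl triazole. The triazine holds C6, and a phenyl ring hangs from it by the single bond C6-C7, which is the axis of the motion. The two ends of this motion are drawn alike, and every bond stays in place throughout. The step is a biaryl-type turn through the plane. Around C6-C7, N1 is bare, N5 belongs to a fused ring, C8 bears a hydrogen and C4 bears a chlorine. In the flat form N5 lines up with C8, and N1 with C4.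

The drawing leaves several things open. N2 is bonded to N5, and H8 sits on C8, so how near do those two atoms come at the top? How near does N1 get to Cl3 on the opposite edge? Does the axis stretch on the way up, and does the ring angle at C7 give? Does either end of the motion lie lower than the other?

Take the shape first. The twist about C6-C7 reads 1° at the top, against about 70° at the outset and about 65° at the finish. The dihedral angle N5-C6-C7-C4 is 179° at the top. Where N5 passes C8, N2···H8 closes to 2.03 Å at the top. On the edge where N1 faces C4, the closest contact at the top is N1···Cl3 at 2.82 Å. C6-C7 is 1.48 Å at the outset, 1.49 Å at the top and 1.48 Å at the finish. At the top the angle C6-C7-C8 comes to 121°; it is 120° at the outset and 119° at the finish.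

Now for the energies. The measure is gas-phase electronic energy, from the starting form, unless said otherwise. The passage costs a barrier of 9.6 kcal/mol in electronic energy, and the same climb comes to a barrier of 10.1 kcal/mol in free energy at 298 K, low modes after Grimme. The path began from a single starting conformer. End minus start is 0.7 kcal/mol in electronic energy, too little to call one the lower. The free energy of the step at 298 K comes to 0.5 kcal/mol. Only this passage was computed, not the one that brings N5 past C4. All the figures in this note belong to that one path, and anyone rerunning it ought to keep the method in view. The potential approximates ωB97M-V/def2-TZVPD.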